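Which bonds have to be made and broken in this step, `C[C@H:4]1[C:1](=[O:5])[CH2:8][CH:6]=[C:7]1c1ccccc1>>C/[CH:4]=[C:7](\c1ccccc1)[CH:6]=[CH2:8].[C-:1]#[O+:5]`?

The step drawn here, read from left to right, is a cheletropic loss of carbon monoxide from a cyclic ketone to a diene.

C4-C1 and C8-C1 are the two bonds that break, and both belong to C1, the carbonyl carbon of the ketone `C[C@H:4]1[C:1](=[O:5])[CH2:8][CH:6]=[C:7]1c1ccccc1`. The other bond changes lie between atoms that are already joined. C4-C7 rises to a double bond, C6-C8 rises to a double bond, and C7-C6 drops to a single bond. C1-O5 is drawn as a double bond in the ketone and as a triple bond in `[C-:1]#[O+:5]`, which carries a formal negative charge on C1 and a formal positive charge on O5. The ketone is a five-membered ring of C1, C4, C7, C6 and C8. C4 carries a methyl group and one hydrogen and is a stereocentre, C7 carries a phenyl group, C6 carries one hydrogen, and C8 carries two. In the diene `[CH2:8]=[CH:6]/[C:7](=[CH:4]/C)c1ccccc1` the four carbons run C4, C7, C6, C8, with C8 as a methylene end. Across C4-C7 the methyl group and the phenyl group stand cis as drawn.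

Every barrier here is an electronic energy at B3LYP-D3(BJ)/def2-SVP; no structure was relaxed in a solvent model: each such model acts on the gas-phase geometries as they are; a barrier is counted from the reactant at its lowest located minimum. This step's barrier is 55.9 kcal/mol in a conductor-like polarizable continuum model of acetonitrile and 57.2 kcal/mol in the SMD (solvation model based on density) continuum model of acetonitrile; the shift with the change of model is +1.3 kcal/mol. In the class as counted, 453 steps, the shifts centre on a median of +1.3 kcal/mol, with eight of ten inside +1.0 kcal/mol to +2.1 kcal/mol; this step belongs to those counted and lies within that span. Should a further step of the class come up, the barrier in the conductor-like model of acetonitrile plus 1.3 kcal/mol serves as the estimate of the one in the SMD model of acetonitrile, in most cases within 0.8 kcal/mol (so far does the span reach from its median); such a margin leaves each model's own error aside; with 0.8 kcal/mol of margin on 1.3 kcal/mol, eight cases of ten share the sign of the shift, while its size runs from +1.0 kcal/mol to +2.1 kcal/mol. Put to this step, the rule gives 55.9 kcal/mol plus 1.3 kcal/mol, or 57.2 kcal/mol: to the tenth the barrier computed in the SMD model of acetonitrile; with nothing added the gap would be 1.3 kcal/mol.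

How often such an estimate holds was counted on some computed cases of the class; for further cases it may hold less often.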